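Bonds to make in `Cl[C:2](=[CH2:5])[CH:3]=[O:8].CCO[CH:4]=[CH2:6]>>CCO[C@@H:4]1[O:8][CH:3]=[C:2](Cl)[CH2:5][CH2:6]1`: C5-C6 forms and O8-C4 forms, and these are the new bonds on the product side.

The step drawn here, read from left to right, is a hetero-Diels-Alder reaction of a heterodiene with an alkene.

On the left stand two molecules. The heterodiene is an aldehyde: its four-atom chain runs from the methylene end C5 through C2 and C3 to the carbonyl oxygen O8, with C5-C2 and C3-O8 drawn double. The alkene is ethyl vinyl ether, with C6-C4 drawn double; C6 is its methylene end, and C4 carries the ethoxy oxygen. On the right stands one molecule, a six-membered ring of C4, O8, C3, C2, C5 and C6. Gone from the drawing are the double bonds of the left side: C5-C2 drops to a single bond, C3-O8 drops to a single bond and C6-C4 drops to a single bond. C2-C3 rises to a double bond, the one double bond of the ring. At C2 sits chlorine and at C3 a hydrogen. C4 now carries two oxygens, the ring oxygen O8 and the ethoxy oxygen, along with one hydrogen, and it is drawn as a stereocentre of one defined configuration. C5 and C6 are ring methylene carbons.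

Both levels are run on one set of geometries, from B3LYP-D3(BJ)/def2-SVP; the comparison is of electronic energies in the gas phase; a reaction energy is the difference between the separate, relaxed molecules of the two sides. The reaction energy of this step is -36.4 kcal/mol at B3LYP-D3(BJ)/def2-SVP, -29.5 kcal/mol at B3LYP-D3(BJ)/def2-TZVP: a shift of +6.9 kcal/mol. Among the 174 steps counted for this class, the median shift is +7.1 kcal/mol, with eight of ten between +6.6 kcal/mol and +7.9 kcal/mol; this step is among those counted and lies inside that span. With a further step of this class in hand, its reaction energy at B3LYP-D3(BJ)/def2-SVP plus 7.1 kcal/mol stands for the one at B3LYP-D3(BJ)/def2-TZVP, with a margin of 0.8 kcal/mol, as far as that span reaches from the median; that margin is on the change of level alone. Applied to this step, the rule turns -36.4 kcal/mol into -29.3 kcal/mol (plus 7.1 kcal/mol), against -29.5 kcal/mol at B3LYP-D3(BJ)/def2-TZVP, 0.2 kcal/mol away, inside the margin.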